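Bonds first, on the step as drawn: `C[N+:1](=[CH2:6])[C-:5](C(F)(F)F)[C:3](C1CCCC1)=[O:2]>>C[N:1]1[CH2:6][O:2][C:3](C2CCCC2)=[C:5]1C(F)(F)F`. One new bond has to be made, C6-O2, and no bond is drawn as breaking outright. The rest of the drawing changes with it: N1-C6 drops to a single bond, C3-O2 drops to a single bond, and C5-C3 rises to a double bond. On the left, N1 carries a formal plus charge and C5 a formal minus charge; on the right, both charges are gone. N1 keeps its methyl group, C5 keeps the trifluoromethyl group, and C3 keeps the cyclopentyl ring. O2 begins as the carbonyl oxygen on C3 and ends up bonded to both C3 and the methylene carbon C6. The product's new ring has five members: one nitrogen, one oxygen and three carbons.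

The step drawn here, read from left to right, is a ring closure of an acyl azomethine ylide to a 4-oxazoline.

How high is the climb from the left-hand structure to the saddle point? And how much does that figure depend on the method used for the energy? Like a yield, a barrier needs its conditions written beside it: energies are given in electronic energy at ωB97M-V/def2-TZVP//B3LYP-D3(BJ)/def2-SVP in the gas phase and a barrier is counted from the reactant at its lowest located minimum, unless something else is named. For this closure, the calculation gives a 1.7 kcal/mol barrier at ωB97M-V/def2-TZVP//B3LYP-D3(BJ)/def2-SVP in the gas phase, in electronic energy, above the reactant at its lowest located minimum.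

The same saddle point carries other figures as well. Keeping the structures of the saddle point and of the minima on both sides as B3LYP-D3(BJ)/def2-SVP gave them, the barrier in electronic energy above the reactant at its lowest located minimum in the gas phase is 4.1 kcal/mol at B3LYP-D3(BJ)/def2-SVP, 3.2 kcal/mol at B3LYP/6-31G(d), 3.0 kcal/mol at B3LYP-D3(BJ)/def2-TZVP, 2.0 kcal/mol at ωB97X-D/def2-TZVP and 1.7 kcal/mol at ωB97M-V/def2-TZVP. How far does each one sit from the figure of the method that built the structures? For this ring closure, with B3LYP-D3(BJ)/def2-SVP as the reference, B3LYP/6-31G(d)//B3LYP-D3(BJ)/def2-SVP moves the barrier, counted from the reactant at its lowest located minimum, by no more than 0.9 kcal/mol, in electronic energy in the gas phase: the two values count as about the same. On the same saddle point, with B3LYP-D3(BJ)/def2-SVP as the reference, B3LYP-D3(BJ)/def2-TZVP//B3LYP-D3(BJ)/def2-SVP gives a barrier, counted from the reactant at its lowest located minimum, that is 1.1 kcal/mol lower, in electronic energy in the gas phase. For these same structures, with B3LYP-D3(BJ)/def2-SVP as the reference, ωB97X-D/def2-TZVP//B3LYP-D3(BJ)/def2-SVP gives a barrier, counted from the reactant at its lowest located minimum, that is 2.1 kcal/mol lower, in electronic energy in the gas phase.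

Where does the step lead? It ends at the ring `CN1COC(C2CCCC2)=C1C(F)(F)F`. The closure has a reaction energy of -10.6 kcal/mol at B3LYP-D3(BJ)/def2-SVP in the gas phase, in electronic energy, between the minima at the two ends of the path. The same step shows a reaction energy of -17.7 kcal/mol at ωB97M-V/def2-TZVP//B3LYP-D3(BJ)/def2-SVP in the gas phase, in electronic energy, between the minima at the two ends of the path.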